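Two molecules meet, `C[C:3]#[N+:6][CH2-:4]` and `C[Si](C)(C)[C:2]#[CH:1]`, and they can join in two ways. The nitrogen-bearing molecule has two carbon ends with N6 between them: C3, which carries a methyl group, and C4, the methylene end. The drawing puts a formal positive charge on N6 and a formal negative charge on C4. In the alkyne, C2 bears the trimethylsilyl group, C1 bears a hydrogen, and a triple bond joins the two. Each molecule thus brings two carbons to the encounter, and what differs between the paths is the pairing of those carbons.

One pairing is drawn as `C[C:3]#[N+:6][CH2-:4].C[Si](C)(C)[C:2]#[CH:1]>>C[Si](C)(C)[C:2]1=[CH:1][CH2:4][N:6]=[C:3]1C`. This is the substituted carbon at substituted carbon path: C3-C2 forms, C4-C1 forms, and the product is `C[C:3]1=[N:6][CH2:4][CH:1]=[C:2]1[Si](C)(C)C`. Its ring runs C2, C1, C4, N6, C3, with the silyl-bearing carbon right beside the methyl-bearing one.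

The other pairing is drawn as `C[C:3]#[N+:6][CH2-:4].C[Si](C)(C)[C:2]#[CH:1]>>C[Si](C)(C)[C:2]1=[CH:1][C:3](C)=[N:6][CH2:4]1`. This is the substituted carbon at unsubstituted carbon path: C3-C1 forms, C4-C2 forms, and the product is `C[C:3]1=[N:6][CH2:4][C:2]([Si](C)(C)C)=[CH:1]1`. Its ring runs C2, C1, C3, N6, C4, and here the silyl-bearing carbon is bonded to the ring methylene.

Both products hold a five-membered ring. In both, C2-C1 is drawn as a double bond, and N6 is drawn with a double bond to C3. Three questions are open. How far have the new bonds come at each transition state? How high is each barrier? In what do the two transition states differ?

The new bonds come first. By bond order is meant the Wiberg bond order in the IAO basis, at B3LYP-D3(BJ)/def2-SVP. On the path that pairs C3 with C2, C3-C2 has made 17% of its change in bond order at the transition state of the substituted carbon at substituted carbon path, and C4-C1 has made 24% of its change in bond order. On average the two forming bonds stand at 20% of their change in bond order.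

The crossed pairing is next. There, C3-C1 has made 20% of its change in bond order at the transition state of the substituted carbon at unsubstituted carbon path, and C4-C2 has made 17% of its change in bond order. On average the two forming bonds stand at 18% of their change in bond order.

How high are the two barriers, then? Here the level is ωB97M-V/def2-TZVP//B3LYP-D3(BJ)/def2-SVP in the gas phase, energies are told in electronic energy and a barrier is measured from the separated molecules, save where something else is named. Set side by side, the barrier in electronic energy above the separated molecules at ωB97M-V/def2-TZVP//B3LYP-D3(BJ)/def2-SVP in the gas phase on the substituted carbon at unsubstituted carbon path, 6.2 kcal/mol, and that on the substituted carbon at substituted carbon path, 5.6 kcal/mol, are about the same.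

What gap lies between them? The barrier in electronic energy above the separated molecules at ωB97M-V/def2-TZVP//B3LYP-D3(BJ)/def2-SVP in the gas phase of the substituted carbon at substituted carbon path and that of the substituted carbon at unsubstituted carbon path lie 0.6 kcal/mol apart, which counts as about the same. On the verdict, the substituted carbon at substituted carbon path and the substituted carbon at unsubstituted carbon path lie too close to name a winner.

Do the two transition states differ in how far their bonds have come? The mean share of their change in bond order that the two forming bonds have made at the transition state of the substituted carbon at unsubstituted carbon path, 18%, and that at the transition state of the substituted carbon at substituted carbon path, 20%, are about the same.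

Where along the reaction do they stand? The transition state is early in both paths.

How evenly do the two new bonds of each path advance? The synchronicity at the transition state of the substituted carbon at substituted carbon path, 0.83, is smaller than that at the transition state of the substituted carbon at unsubstituted carbon path, 0.90.

What of the two rings at the far end of the paths? The reaction energy in electronic energy between the separate, relaxed molecules of the two sides at ωB97M-V/def2-TZVP//B3LYP-D3(BJ)/def2-SVP in the gas phase on the substituted carbon at unsubstituted carbon path, -90.2 kcal/mol, and that on the substituted carbon at substituted carbon path, -89.9 kcal/mol, are about the same.

One question remains: how far do the barriers hang on the method? The barrier in electronic energy above the separated molecules at B3LYP-D3(BJ)/def2-SVP in the gas phase on the substituted carbon at unsubstituted carbon path, 3.0 kcal/mol, and that on the substituted carbon at substituted carbon path, 2.7 kcal/mol, are about the same.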